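Which bonds have to be made and which have to change in `C[C:6](Cl)=[C:8]=O.CCC[CH:1]=[O:5]>>CCC[C@@H:1]1[C@:6](C)(Cl)[C:8](=O)[O:5]1`, and how high is the barrier to it?

As drawn, from left to right, this step is a [2+2] cycloaddition of a ketene with a carbonyl compound to a beta-lactone.

Two bonds form, C6-C1 and C8-O5. Two further bonds stay in place with a change of order: C6-C8 drops to a single bond, and C1-O5 drops to a single bond. No atom leaves either molecule, and every atom of both ends up in the one product.

Take the ketene on the left of the arrow. It is a chain of three atoms, C6, C8 and an unlabelled oxygen, joined by two double bonds in a row. C8 carries nothing beyond those two double bonds, one to C6 and one to that oxygen. C6 carries a methyl group and a chlorine atom, and it has no hydrogen.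

The other molecule is butanal, a chain of four carbons that ends in the carbonyl group. C1 is the carbonyl carbon and O5 is its oxygen. Beyond the double bond to O5, C1 carries one hydrogen and a propyl chain. O5 carries nothing else.

Each labelled atom of the ketene has its partner in butanal: C6 pairs with C1, and C8 pairs with O5.

New in the product is a four-membered ring of C1, C6, C8 and O5, with O5 between C1 and C8. C8 now stands in the ring as a carbonyl carbon, with the unlabelled oxygen still doubly bonded to it. C6 and C1 are now stereocentres, drawn with a defined configuration: C6 bears the methyl group and the chlorine atom, and C1 bears its hydrogen and the propyl chain.

Both barriers count from the separated molecules, at B3LYP-D3(BJ)/def2-SVP, with geometries and harmonic frequencies of that level, as ideal gases at 298.15 K and 1 atm each; in this class two molecules meet at the saddle point.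

A Gibbs free energy of activation adds to the electronic barrier the changes in zero-point energy, thermal enthalpy and, times minus the temperature, entropy.

The barrier goes from 16.7 kcal/mol in electronic energy to 31.0 kcal/mol in free energy: by +14.3 kcal/mol.

By itself the entropy term is +13.9 kcal/mol: two molecules that moved freely are one unit at the saddle point, and that motion is now vibration.

Four in five of 380 counted reactions of the class show a correction from +13.6 kcal/mol to +15.1 kcal/mol, median +14.2 kcal/mol; here it lies inside that range.

Among these reactions a correction of +14.2 kcal/mol brought the electronic barrier to the one in free energy, within a margin of 0.9 kcal/mol, in at least four cases in five.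

This reaction's own sum, 30.9 kcal/mol, misses the computed 31.0 kcal/mol by 0.1 kcal/mol: inside the margin.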